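`[CH:2]#[N+:5][S-:6].C[C:4](C)=[CH:9]c1c(F)c(F)c(F)c(F)c1F`

Which bonds have to be made here? You need C2-C9 and S6-C4, two new bonds between the two molecules of this reaction: `[CH:2]#[N+:5][S-:6].C[C:4](C)=[CH:9]c1c(F)c(F)c(F)c(F)c1F>>C[C:4]1(C)[S:6][N:5]=[CH:2][C@@H:9]1c1c(F)c(F)c(F)c(F)c1F`. The step drawn here, read from left to right, is a 1,3-dipolar cycloaddition of a nitrile sulfide to an alkene.

What are you looking at on the left? One molecule is the nitrile sulfide. Its C2 carries one hydrogen and has a triple bond to N5, with the formal positive charge on N5 and the formal negative charge on S6. The other molecule is the alkene, with its double bond between C9 and C4.

What sits on those two alkene carbons? C4 carries two methyl groups. C9 carries one hydrogen and a pentafluorophenyl ring, a benzene ring with fluorine on all five of its free positions.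

Which end meets which? C2, the carbon end of the nitrile sulfide, bonds to C9, the alkene carbon with the aryl ring. S6, the sulfur end, bonds to C4, the alkene carbon with the methyl groups.

And what is gone on the right? As drawn, no bond breaks outright. C9-C4 drops to a single bond. C2-N5 is drawn as a triple bond in the nitrile sulfide and as a double bond in the product. Both formal charges are gone.

The product is one molecule with a five-membered ring that holds one sulfur, one nitrogen and three carbons. And C9? You find it drawn as a stereocentre, with a defined configuration.

Both reaction energies are differences between the separate, relaxed molecules of the two sides, product side less reactant side; the class is one in which two molecules become one; the geometries, the harmonic frequencies and the energies all come from one level, B3LYP-D3(BJ)/def2-SVP in the gas phase. The electronic reaction energy of this step, -43.1 kcal/mol, becomes -38.5 kcal/mol with zero-point energy: the correction amounts to +4.6 kcal/mol. Zero-point energy is what vibrations hold even at absolute zero; two molecules end as one, so free motion has turned into further vibrations, and the product side holds more zero-point energy. Class aside, over 22,029 computed steps in which two molecules become one, none larger than 28 non-hydrogen atoms, the correction has a median of +4.5 kcal/mol, and four in five lie between +3.4 kcal/mol and +5.6 kcal/mol; a step of an unknown class can go by this: add 4.5 kcal/mol to its electronic reaction energy, give or take 1.1 kcal/mol. That count is mostly of cycloadditions, though, and a whole class of any kind can lie outside its margin. Counting this class alone, 792 steps give a median correction of +3.8 kcal/mol, four in five between +3.3 kcal/mol and +4.6 kcal/mol; this step's own correction lies at the upper end of that range. To estimate the reaction energy with zero-point energy of a further step of this class, add 3.8 kcal/mol to its electronic reaction energy and allow 0.8 kcal/mol, as far as that range reaches from the median; the two margins come from how far the corrections scatter; the error of the level itself is in neither. For this step the count of molecules alone leads to -38.6 kcal/mol, the calculation to -38.5 kcal/mol: a gap of 0.1 kcal/mol, inside the count's margin of 1.1 kcal/mol. The class's rule on this step: -43.1 kcal/mol plus 3.8 kcal/mol gives -39.3 kcal/mol, 0.8 kcal/mol from the computed -38.5 kcal/mol, inside the class's margin of 0.8 kcal/mol; on this step the rule by the count of molecules is the closer of the two.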